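The task is to follow the step `CC(=O)/[CH:6]=[N+:2](\C)[CH2-:8].C/[CH:3]=[CH:1]\C=O>>CC(=O)[C@H:6]1[N:2](C)[CH2:8][C@@H:3](C)[C@H:1]1C=O` along its path, to place its transition state and to give the order in which its bonds change.

At the reactant end of the path the two partners are separate molecules, and every bond stands as drawn. One reactant is `CC(=O)/[CH:6]=[N+:2](\C)[CH2-:8]`. In it C6 carries an acetyl group and a hydrogen and is joined by a double bond to N2; N2 carries a methyl group and the formal positive charge, and it is also joined to C8, a methylene end with the formal negative charge. The other reactant is `C/[CH:3]=[CH:1]\C=O`. There C1 carries a formyl group, C3 carries a methyl group, and a double bond joins C1 to C3.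

The product is `CC(=O)[C@@H:6]1[C@H:1](C=O)[C@H:3](C)[CH2:8][N:2]1C`, which holds a five-membered ring. Its ring runs through C6, N2, C8, C3 and C1. Comparing the two sides of the arrow, two bonds form, C6-C1 and C8-C3, and C1-C3 and C6-N2 each drop to a single bond. The acetyl group stays on C6, the formyl group stays on C1, and the methyl groups stay on C3 and N2. In the drawn product, N2 and C8 carry no formal charge. This path passes through the endo transition state, with the formyl group as the reference.

As drawn, from left to right, this step is a 1,3-dipolar cycloaddition of an azomethine ylide to an alkene.

In what follows, unless something else is named, barriers are counted from the complex of the two partners and given in electronic energy, in the gas phase, at B3LYP-D3(BJ)/def2-SVP. Likewise, charges are IAO charges and bond orders are Wiberg bond orders in the IAO basis.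

Where does the transition state lie? The transition state is reached at 24% of the stretch of the path in which the bonds change. The atoms to look at are C6 with C1 and C8 with C3: at 24% of the stretch of the path in which the bonds change, the electronic energy at B3LYP-D3(BJ)/def2-SVP in the gas phase is 2.7 kcal/mol above the complex of the two partners, with C6-C1 at 2.74 Å (bond order 0.13), C8-C3 at 2.25 Å (0.33). The calculation puts the climb at a 2.7 kcal/mol barrier in electronic energy above the complex of the two partners at B3LYP-D3(BJ)/def2-SVP in the gas phase. Right beside it stands a 5.1 kcal/mol barrier in electronic energy above the complex of the two partners at ωB97M-V/def2-TZVP//B3LYP-D3(BJ)/def2-SVP in the gas phase.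

Which of the two new bonds has come further at that saddle point? At the transition state, C6-C1 is less advanced than C8-C3. How far have the forming bonds come there? At the transition state the two forming bonds stand, on average, at 21% of their change in bond order; under 40% counts as early and over 60% as late, so it is early; the per cent of the stretch measures something else, the place on the way.

Do the bonds change together or one after the other? Along the path C8-C3 changes before C6-C1. For the two new bonds in turn, C8-C3 reaches half of its change at 34% of the stretch of the path in which the bonds change, and C6-C1 reaches half of its change at 72% of that stretch. In the calculation, the path has a single stage.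

The bonds to watch at the next point are C6-C1 and C8-C3: at 52% of the stretch of the path in which the bonds change, the electronic energy at B3LYP-D3(BJ)/def2-SVP in the gas phase is 6.5 kcal/mol below the complex of the two partners, with C6-C1 at 2.56 Å (bond order 0.30), C8-C3 at 1.71 Å (0.82).

From the point at 52% of that stretch the energy has 25.3 kcal/mol yet to fall to the minimum at the product end of the path. The calculation gives a reaction energy that comes to -31.8 kcal/mol in electronic energy between the minima at the two ends of the path at B3LYP-D3(BJ)/def2-SVP in the gas phase. For steps of this kind the more reliable ωB97M-V/def2-TZVP puts the reaction energy about 9 kcal/mol lower than B3LYP-D3(BJ)/def2-SVP does, which would make it about -41 kcal/mol for this step.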